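`Fc1c[c:4]2c(cc1-c1ccncc1)[c:9]([C:10](=[O:8])[O-:6])[n:7][o:2]2`

Take nothing here beyond what the drawing shows. The starting anion holds a five-membered ring fused to a benzene ring. In that ring C9 carries the carboxylate group, whose carbon C10 holds O8 and O6, with the negative charge drawn on O6. C9 is joined to N7, N7 is joined to O2, and O2 is joined to C4 of the benzene ring. The benzene ring also bears a fluorine atom and a pyridyl group, and neither of these stands on a reacting atom.

The reaction as drawn is `Fc1c[c:4]2c(cc1-c1ccncc1)[c:9]([C:10](=[O:8])[O-:6])[n:7][o:2]2>>[O:8]=[C:10]=[O:6].Fc1c[c:4]([O-:2])c([C:9]#[N:7])cc1-c1ccncc1`. As drawn, from left to right, this step is a Kemp decarboxylation, in which a 1,2-benzisoxazole-3-carboxylate loses carbon dioxide as the N-O bond breaks, drawn as one step.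

Two bonds break in the drawing, C10-C9 and N7-O2. On the right-hand side C10 stands between O8 and O6 in carbon dioxide, C9 and N7 make up a cyano group, and O2 carries the negative charge on C4. The drawing stops there, with lengths, heights and timing still open. So the numbers must come from the calculation, and their terms must be stated. The setting, unless another is named: electronic energy, B3LYP-D3(BJ)/ma-def2-SVP (with p functions on hydrogen), a conductor-like polarizable continuum model of acetonitrile, with a barrier measured from the minimum at the reactant end of the path; the geometries were optimised in that medium too. The bond orders are of Wiberg's kind, in the IAO basis.

C10 and C9 are held by one bond as drawn, and so are N7 and O2. How long are C10-C9 and N7-O2 on the climb, and what bond order do they keep? 24% into the stretch of the path in which the bonds change, the electronic energy at B3LYP-D3(BJ)/ma-def2-SVP (with p functions on hydrogen) in a conductor-like polarizable continuum model of acetonitrile stands at 11.7 kcal/mol above the minimum at the reactant end of the path; C10-C9 is 1.61 Å long (bond order 0.79), N7-O2 is 1.74 Å long (0.76).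

A claim about a barrier needs a place on the path. Where does the transition state lie? The transition state is reached at 53% of the stretch of the path in which the bonds change. And how high is that point? The climb there comes to a barrier of 18.2 kcal/mol at B3LYP-D3(BJ)/ma-def2-SVP (with p functions on hydrogen) in a conductor-like polarizable continuum model of acetonitrile, in electronic energy, above the minimum at the reactant end of the path. Beside it stands a barrier of 26.0 kcal/mol at ωB97M-V/def2-TZVP//B3LYP-D3(BJ)/ma-def2-SVP (with p functions on hydrogen) in a conductor-like polarizable continuum model of acetonitrile, in electronic energy, above the minimum at the reactant end of the path.

How far have the bond changes come at that point? Judged by how far the bond changes have come at the transition state, 54% on average (under 40% early, over 60% late), the transition state is central; the per cent of the stretch says where it lies on the way, which is another measure. Which of the two, C10-C9 or N7-O2, has moved further there? At the transition state, C10-C9 is less advanced than N7-O2. And over the whole path, do they change together or one after the other? Along the path C10-C9 lags behind N7-O2. Along the path the bonds change in one stage. Where does each bond reach its midpoint? N7-O2 is half changed at 42% of the stretch of the path in which the bonds change, and C10-C9 is half changed at 58% of that stretch.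

Past the saddle point, what remains of C10-C9 and N7-O2? 73% into the stretch of the path in which the bonds change, the electronic energy at B3LYP-D3(BJ)/ma-def2-SVP (with p functions on hydrogen) in a conductor-like polarizable continuum model of acetonitrile stands at 14.0 kcal/mol above the minimum at the reactant end of the path; C10-C9 is 1.99 Å long (bond order 0.26), N7-O2 is 2.28 Å long (0.15). At 73% of that stretch the path is not yet at its end: the energy there lies 41.6 kcal/mol above the minimum at the product end of the path. The step as a whole carries a -27.6 kcal/mol reaction energy at B3LYP-D3(BJ)/ma-def2-SVP (with p functions on hydrogen) in a conductor-like polarizable continuum model of acetonitrile, in electronic energy, between the minima at the two ends of the path.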